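The question is how high the barrier of `c1ccc([N-:7][N+:2]#[CH:8])cc1.CN(C)C(=O)[C:6]#[CH:3]>>CN(C)C(=O)[c:6]1[cH:8][n:2][n:7](-c2ccccc2)[cH:3]1` lies, how long the two forming bonds are at the transition state, and what that transition state looks like.

On seeing the structures, the forecaster reasoned that C8 should be the nucleophilic end of the chain through N2 and that the amide group should make C3 the electrophilic end of the triple bond. As drawn, from left to right, this step is a 1,3-dipolar cycloaddition of a nitrile imine to an alkyne. Partner A is `[CH:8]#[N+:2][N-:7]c1ccccc1`, which bears N2, N7 and C8, and partner B is `[CH:3]#[C:6]C(=O)N(C)C`, which bears C3 and C6. As drawn, N7 carries the phenyl ring and a formal negative charge, N2 carries a formal positive charge, and C8 carries a hydrogen and a triple bond to N2. On the other molecule, C6 carries the dimethylamide group and C3 carries a hydrogen. Two bonds form, C8-C6 and N7-C3, and these close a five-membered ring that holds N2 and N7 side by side.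

The forecaster judged this pairing to be the electronically less natural one, since it thought C8 would prefer the terminal carbon C3. It reasoned that the pairing should therefore raise the barrier. The forecaster expected both partners to be activated, and it assumed that bringing two molecules together would add an entropic cost to the free energy.

The contacts at the transition state were expected to differ. The forecaster reasoned that a large frontier-orbital coefficient at C8 and the conjugation of C6 with the carbonyl should make C8-C6 the tighter contact. It argued that N7-C3 should stay the looser one, since it thought N7 the less nucleophilic end with the phenyl group on it. On the position of the transition state, the forecaster reasoned that forming the ring should release enough energy to place the saddle point before the midpoint of bond formation. It also thought that the distortion of both partners would keep the structure from being truly early, and it concluded that the transition state would be central.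

Now to the calculation. The optimised saddle point carries a single imaginary frequency of 366i cm-1, and the path has a single stage. Of the stretching of the two forming bonds in the imaginary mode, C8-C6 makes up 77%.

Consider the carbon-carbon contact. The optimised structure has C8-C6 at 2.32 Å at the transition state. The forecast of 2.20 Å for C8-C6 came out 0.12 Å too short, which counts as a hit.

The nitrogen-carbon contact comes next, with N7-C3 at 2.38 Å. The forecast of 2.40 Å for N7-C3 came out 0.02 Å too long, which counts as a hit. The product end of the path then shows C8-C6 at 1.43 Å at the product end of the path and N7-C3 at 1.36 Å.

How far have the bonds come at the saddle point? Charges are IAO charges and bond orders are Wiberg bond orders in the IAO basis, at B3LYP-D3(BJ)/def2-SVP. On this scale the new contacts show C8-C6 with a bond order of 0.22 at the transition state and N7-C3 with a bond order of 0.20. The bonds already present in the two molecules show N2-N7 with a bond order of 1.43, C8-N2 with a bond order of 2.14 and C6-C3 with a bond order of 2.60. Progress can be read per bond: C8-C6 stands at 17% of its change in bond order, and N7-C3 stands at 15% of its change in bond order. The two forming bonds have made 16% of their change in bond order on average, with a synchronicity of 0.96 at the transition state. At the transition state, C8-C6 and N7-C3 are about equally far along. As for the look of the saddle point, the blind forecast that the transition state would be central does not hold: the transition state is early.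

On the flow of charge, partner A has given up 0.06 e of charge at the transition state, and partner B has taken up 0.06 e of charge at the transition state.

That leaves the energies. Unless something else is named, an energy here is a free energy (low modes after Grimme, 1 atm) at ωB97M-V/def2-TZVP on geometries from B3LYP-D3(BJ)/def2-SVP in the gas phase, and a barrier is counted from the separated molecules. In the frontier orbitals, the gap from the HOMO of partner B to the LUMO of partner A at B3LYP-D3(BJ)/def2-SVP, 5.3 eV, is larger than the gap from the HOMO of partner A to the LUMO of partner B at B3LYP-D3(BJ)/def2-SVP, 5.0 eV. Turning to the cost of reshaping the molecules, the electronic distortion energy of partner B at B3LYP-D3(BJ)/def2-SVP in the gas phase, 4.2 kcal/mol, is smaller than that of partner A, 10.2 kcal/mol. The 10.2 kcal/mol of electronic energy to distort partner A, the 4.2 kcal/mol of electronic energy to distort partner B and the electronic interaction energy of -11.8 kcal/mol between them add up to the barrier of 2.6 kcal/mol in electronic energy above the separated molecules at B3LYP-D3(BJ)/def2-SVP in the gas phase. Across the whole step, the computed balance is a reaction energy in free energy (low modes after Grimme, 1 atm) between the separate, relaxed molecules of the two sides at ωB97M-V/def2-TZVP//B3LYP-D3(BJ)/def2-SVP in the gas phase that comes to -91.7 kcal/mol.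

Last comes the height of the free-energy barrier. With the saddle point and the minima on both sides kept as optimised at B3LYP-D3(BJ)/def2-SVP, the barrier in free energy (low modes after Grimme, 1 atm) above the separated molecules in the gas phase comes to 16.4 kcal/mol at B3LYP-D3(BJ)/def2-SVP, 15.0 kcal/mol at B3LYP-D3(BJ)/6-31G(d), 20.9 kcal/mol at M06-2X/def2-TZVP, 15.6 kcal/mol at PBE0-D3(BJ)/def2-SVP and 19.1 kcal/mol at ωB97M-V/def2-TZVP. The blind forecast of 22.0 kcal/mol for the barrier in free energy (low modes after Grimme, 1 atm) above the separated molecules at ωB97M-V/def2-TZVP//B3LYP-D3(BJ)/def2-SVP in the gas phase came out 2.9 kcal/mol too high.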